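`[CoH:3]<-1(<-[C-]#[O+])(<-[P:1](C)(C)C)(<-[C-]#[O+])<-[CH:4](=[CH2:5]1)[C@H]1[C@H](SC(=O)C)N=C(O1)c1ccc(Br)cc1`

Our organic partner is an oxazoline ring carrying a bromophenyl group, a thioacetate and a vinyl group, and it sits side-on through that vinyl group, C4-C5, on a cobalt that also carries the hydride H3. Here is the step: `[CoH:3]<-1(<-[C-]#[O+])(<-[P:1](C)(C)C)(<-[C-]#[O+])<-[CH:4](=[CH2:5]1)[C@H]1[C@H](SC(=O)C)N=C(O1)c1ccc(Br)cc1>>[Co:3](<-[P:1](C)(C)C)(<-[C-]#[O+])(<-[C-]#[O+])[C@@H:4]([CH3:5])[C@@H]1OC(c2ccc(cc2)Br)=N[C@H]1SC(=O)C`. An arrow shows a ligand atom that lends electrons to the metal, and arrows from neighbouring carbons stand together for one side-on hold. In the starting complex Co3 bears trimethylphosphine and two carbon monoxide ligands. The alkene starts lined up with the bond from Co3 to H3. What happens here is a hydride shift from cobalt to the end carbon of a bound alkene. C5-H3 forms, and Co3-H3 and Co3-C5 pass into an agostic contact. The coordinates and energies were computed with OrbMol v2, which is a neural network potential; OrbMol v2 approximates ωB97M-V/def2-TZVPD, and a small network trained at this level on similar steps corrected geometries and energies alike. All three points were calculated as singlets.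

The forecaster saw the drawing, the kind of step, the method and a note on the starting form, and no number. The forecaster read the metal as saturated, a trigonal bipyramid with H3 opposite the strongly donating phosphine and with the carbonyls and the alkene in the equatorial plane. It reasoned that this donor pushed electron density into the metal-hydrogen bond, leaving H3 hydridic and ready to move to C5. It judged that the aligned alkene needed little beyond a tilt toward H3. It expected crowding at C4, a secondary centre bearing the ring and its thioester arm, to lift the barrier slightly above that of a simple terminal alkene, with the nearby ring oxygen and sulfur-bearing carbon strengthening the metal-carbon bond only modestly. The forecaster reasoned that the unsaturated alkyl lost the alkene's donation but regained much of it through the new carbon-hydrogen and metal-alkyl bonds, with a weak agostic contact as further relief, and it expected a mildly uphill step. For the saddle point it expected a compact arrangement with H3 bridging the metal and C5, the metal-hydrogen bond only slightly stretched and the new carbon-hydrogen bond still long.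

Now the calculation. Barriers count from the starting minimum, in gas-phase electronic energy. The hydride crosses an activation barrier of 1.3 kcal/mol. The barrier comes from a single initial conformer. For the barrier the forecast came to 11.0 kcal/mol, 9.7 kcal/mol too high. Counted from the start, the final form is 6.8 kcal/mol lower, and the alkyl faces a barrier that comes to 8.1 kcal/mol for the way back. The guess for end minus start, 4.0 kcal/mol, ended up 10.8 kcal/mol too high.

Take the moving hydrogen first. C5-H3 moves from 1.66 Å at the transition state to 1.16 Å in the product form. For C5-H3 at the transition state the forecast was 1.68 Å, 0.02 Å too long. Co3-H3 comes to 1.49 Å at the saddle point, against 1.47 Å in the reactant form and 1.76 Å in the product form. The guess for Co3-H3 in the transition state, 1.54 Å, lay 0.05 Å too long. Co3-C5 measures 2.11 Å at the saddle, against 2.15 Å in the reactant form and 2.21 Å in the product form. Co3-C4 is 2.08 Å in the transition state and 1.94 Å in the product form. C4-C5 passes from 1.37 Å in the reactant form to 1.40 Å at the transition state and to 1.50 Å in the product form. At the transition state the angle C4-Co3-H3 comes to 90°, and the angle Co3-H3-C5 measures 84° at the saddle point. At the end H3 and C5 are held by Co3 in an agostic contact, which the drawing leaves out. On Co3, P1 starts opposite H3, and at the end it stands beside H3.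

Keep these limits in your notes. Forms with the ligands rearranged were not computed. No other reactive group of the molecule was tried. Electronic energies contain no zero-point energy, while a hydrogen moves in this step. One barrier of the step, forward or back, is near the error of the method. Which carbon ends on cobalt was set by the drawing and not found by the calculation.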